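`O=C(C(F)(F)F)[C:5]#[N+:4][S-:7].CO[C@@H](C)[CH:3]=[O:8]`

Which bonds change in the step below, how far and which way is its barrier corrected between two kinds of energy, and what margin belongs on a further step of its class?

A trifluoroacetyl group sits on C5, the carbon end of the first molecule. C5 is triple-bonded to N4, which carries a formal positive charge, and N4 is bonded to S7, which carries a formal negative charge. The second molecule is an aldehyde. Its aldehyde carbon C3 bears one hydrogen and is double-bonded to O8, and the neighbouring carbon is a stereocentre with a methoxy group and a methyl group on it. The reaction as drawn is `O=C(C(F)(F)F)[C:5]#[N+:4][S-:7].CO[C@@H](C)[CH:3]=[O:8]>>CO[C@@H](C)[C@H:3]1[C:5](C(=O)C(F)(F)F)=[N:4][S:7][O:8]1`.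

The step drawn here, read from left to right, is a 1,3-dipolar cycloaddition of a nitrile sulfide to a carbonyl group.

This way round is one of two ways in which these two partners could add; calculation alone does not settle which way such partners take in an experiment.

Two bonds form in this step: C5-C3 joins the carbon end of the first molecule to the aldehyde carbon, and S7-O8 joins the sulfur end to the carbonyl oxygen. C3-O8 drops to a single bond. C5-N4, drawn triple on the left, is drawn double on the right. The product has a new five-membered ring made up of C3, C5, N4, S7 and O8, and it is drawn with no formal charges. In that ring C3 is a new stereocentre bearing hydrogen, O8, C5 and the methoxy-substituted carbon, C5 bears the trifluoroacetyl group, and S7 is bonded to N4 and O8.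

In this class two molecules meet at the saddle point; its barriers here are measured from the separated molecules, at B3LYP-D3(BJ)/def2-SVP, on that level's own geometries and harmonic frequencies, each gas ideal at 1 atm, 298.15 K. To the electronic barrier are added the changes in zero-point energy and thermal enthalpy and the entropy term, which is minus the temperature times the change in entropy. A barrier of 22.9 kcal/mol in free energy stands beside this step's electronic barrier of 6.3 kcal/mol: the correction is +16.6 kcal/mol. At the saddle point the two partners travel and tumble as one body; the free motion that is lost shows in the entropy term, +15.9 kcal/mol by itself. With 52 of the class's steps counted the median correction is +13.8 kcal/mol; four in five range from +12.3 kcal/mol to +15.1 kcal/mol; the step told here lies over that range. Once 13.8 kcal/mol was added, the electronic barrier came within the margin, 1.5 kcal/mol, of the barrier in free energy in at least four of five counted steps; estimate a further step likewise. Checked on this step itself: 20.1 kcal/mol from the rule, 22.9 kcal/mol from the calculation, a distance of 2.8 kcal/mol, outside the margin.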